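`Fc1ccccc1[C:7]#[N+:3][S-:5].C[C:9]#[C:1]CO`

Question: in four additions of an aryl partner to one alkyne, differing in the group on C7, how high is each barrier, and which other quantity changes along with it?

In the 2-fluorophenyl member the reacting partner is `Fc1ccccc1[C:7]#[N+:3][S-:5]`: C7 carries the aryl ring and is triple-bonded to N3, N3 carries a formal positive charge, and S5, bonded to N3, carries a formal negative charge. The other partner, in all four members, is `C[C:9]#[C:1]CO`. Its methyl group sits on C9, its hydroxymethyl group sits on C1, and C9 and C1 are joined by a triple bond. The whole reaction as drawn is `Fc1ccccc1[C:7]#[N+:3][S-:5].C[C:9]#[C:1]CO>>C[c:9]1[s:5][n:3][c:7](-c2ccccc2F)[c:1]1CO`. Two bonds form, C7-C1 and S5-C9. The methyl group ends up on the ring carbon bonded to S5, and the hydroxymethyl group ends up on the ring carbon bonded to C7. The product `Cc1snc(-c2ccccc2F)c1CO` holds a five-membered ring with one sulfur and one nitrogen.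

What varies sits directly on C7, one bond from a reacting atom. The 2-fluorophenyl member carries one fluorine on a ring carbon next to the point of attachment. The 4-chlorophenyl member, `[S-][N+]#Cc1ccc(Cl)cc1`, carries its chlorine opposite the point of attachment. The pentafluorophenyl member, `Fc1c(F)c(F)c(C#[N+][S-])c(F)c1F`, carries fluorine on all five free ring positions, including both positions next to the point of attachment. The phenyl member, `[S-][N+]#Cc1ccccc1`, carries no halogen. As drawn, the members therefore form three groups: two with fluorine beside the point of attachment, one with a halogen opposite it, and one with none.

From the structures one would expect the ring on C7 to tune the barrier through its effect on the dipole. The forecaster reasoned that electron-withdrawing groups on the ring would pull density out of the dipole and make C7 more electrophilic toward C1. It also argued that such groups would weaken the delocalization of the dipole into the ring, so that less conjugation would have to be given up at C7. Both effects should lower the barrier. The forecaster judged the pentafluorophenyl ring to be the strongest withdrawing group. It mistakenly reasoned that the ortho fluorines would twist this ring out of the dipole plane and remove further conjugation from the reactant, whose dipole is in fact linear and has no such plane. The forecaster expected that the pentafluorophenyl member would have the lowest barrier. The 2-fluorophenyl member should come next, because its ortho fluorine would, on the same mistaken premise, also twist the ring, and would withdraw inductively at the point of attachment. On that view, the 4-chlorophenyl ring should withdraw yet stay coplanar, and that would give a smaller lowering relative to the phenyl member. The forecaster expected that the phenyl member would have the highest barrier, because it would offer no inductive help and would keep full conjugation in the reactant.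

Now to the energies: unless something else is named, barriers are counted from the separated molecules and given in electronic energy, in the gas phase, at ωB97M-V/def2-TZVP//B3LYP-D3(BJ)/def2-SVP. The blind forecast that the barriers would rise in the order the pentafluorophenyl member, the 2-fluorophenyl member, the 4-chlorophenyl member and the phenyl member holds as far as the calculation tells them apart: in rising order of the barrier in electronic energy above the separated molecules at ωB97M-V/def2-TZVP//B3LYP-D3(BJ)/def2-SVP in the gas phase: the pentafluorophenyl member, 9.2 kcal/mol; the 2-fluorophenyl member, 12.2 kcal/mol, and the 4-chlorophenyl member, 12.6 kcal/mol, and the phenyl member, 12.7 kcal/mol, about the same. Across the four members the calculation finds a range of 3.5 kcal/mol between the lowest and the highest value of the barrier in electronic energy above the separated molecules at ωB97M-V/def2-TZVP//B3LYP-D3(BJ)/def2-SVP in the gas phase in the series.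

Which other quantity changes from member to member along with the barrier? Take the reaction energy. In rising order of the reaction energy in electronic energy between the separate, relaxed molecules of the two sides at ωB97M-V/def2-TZVP//B3LYP-D3(BJ)/def2-SVP in the gas phase: the pentafluorophenyl member, -89.9 kcal/mol; the 2-fluorophenyl member, -87.2 kcal/mol; the 4-chlorophenyl member, -85.7 kcal/mol; the phenyl member, -84.4 kcal/mol.

Next comes the geometry of the saddle point, beginning with the distances of the two bonds that form. The optimised structures have 2.31 Å for C7-C1 and 2.72 Å for S5-C9 at the transition state of the 2-fluorophenyl member, and 2.31 Å for C7-C1 and 2.71 Å for S5-C9 at the transition state of the 4-chlorophenyl member. The remaining two structures have 2.30 Å for C7-C1 and 2.73 Å for S5-C9 at the transition state of the pentafluorophenyl member, and 2.31 Å for C7-C1 and 2.71 Å for S5-C9 at the transition state of the phenyl member.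

For the progress of those two bonds, the bond orders are of Wiberg's kind, in the IAO basis, at B3LYP-D3(BJ)/def2-SVP. C7-C1 stands at 19% of its change in bond order at the transition state of the 2-fluorophenyl member, and S5-C9 stands at 19% of its change in bond order. C7-C1 stands at 19% of its change in bond order at the transition state of the pentafluorophenyl member, and S5-C9 stands at 19% of its change in bond order. S5-C9 and C7-C1 are about equally far along at the transition state of the 4-chlorophenyl member, and at the transition state of the phenyl member, S5-C9 and C7-C1 are about equally far along. As for the position of the saddle point along the path, the transition state is early in all four members.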